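The problem as set: the reaction `C[C:5]1(C)[C:9](=O)[C:1](C)(C)[C:7]1=N>>C[C:5](C)=[C:9]=O.C[C:1](C)=[C:7]=N` splits a four-membered ring that carries a ketone at C9 and an imine at C7 into two cumulated products, `CC(C)=C=O` and `CC(C)=C=N`. How high is the barrier above the reactant, and which of the two breaking ring bonds is further along at the transition state? The answer is wanted in the following convention. The RGD1 data set reports no path followed from this saddle point at a DFT level; it assigned the saddle point to this reaction with a trained classifier. The saddle point and the energies are the set's: electronic energies at B3LYP-D3/TZVP in the gas phase, each side as the set optimised it, each molecule on its own. Ours, at B3LYP-D3(BJ)/def2-SVP on the set's geometries, are the bond orders (Wiberg, IAO basis) and the IAO charges.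

The solution begins with the drawn structures. In the reactant `C[C:5]1(C)[C:7](=N)[C:1](C)(C)[C:9]1=O`, each of C5 and C1 bears two methyl groups, and each is bonded to both C9 and C7. C5-C7 breaks and C1-C9 breaks. C5-C9 rises to a double bond in one product, and C1-C7 rises to a double bond in the other. The reacting atoms form a ring of four atoms at the transition state.

What remains is how unevenly the two bonds are stretched there, and what the cleavage costs. The forecaster reasoned that C9 was the electrophilic centre of its fragment and that C1 was the nucleophilic end of the other. It reasoned that C1-C9 would therefore keep the greater covalent character and should be the shorter of the two. C5-C7 was expected to be the weaker partner and to be stretched beyond a bonding distance. On the energy, the forecaster argued that breaking two ring bonds to give cumulated systems should be costly, and that opening the ring would repay only part of the cost.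

The optimised saddle point has 2.71 Å for C5-C7 and 1.69 Å for C1-C9 at the transition state. For the long contact, the forecast of 2.45 Å for C5-C7 is 0.26 Å shorter than the calculated value. The forecast of 1.95 Å for C1-C9 is 0.26 Å longer than the calculated value. The bond orders put the same geometry in terms of progress: C5-C7 stands at 86% of its change in bond order, and C1-C9 stands at 23% of its change in bond order. At the transition state, C5-C7 is further along than C1-C9.

For the energy the calculation gives a barrier of 50.6 kcal/mol above the reactant. Regarding that height, the blind forecast of 47.0 kcal/mol for the barrier lies 3.6 kcal/mol under the calculated value. The cleavage comes with a reaction energy that comes to 30.1 kcal/mol. For the back reaction this leaves a 20.6 kcal/mol reverse barrier above the separate products.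

Answer: a barrier of 50.6 kcal/mol above the reactant at B3LYP-D3/TZVP; C5-C7 further along than C1-C9 at the transition state.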